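`N#C[C:8]1=[CH:4][CH2:6][S:2](=O)(=O)[CH2:10][CH:9]=[CH:5]1`

Take the ring and look at what surrounds the sulfur. S2 carries two oxygens and sits between two methylene carbons, C6 and C10. Each methylene carbon has a neighbour in a carbon-carbon double bond: C6 is joined to C4, which is doubly bonded to C8, and C10 is joined to C9, which is doubly bonded to C5. The cyano group stands on C8, and C8 is also bonded to C5. The ring has seven members.

Now the step as drawn: `N#C[C:8]1=[CH:4][CH2:6][S:2](=O)(=O)[CH2:10][CH:9]=[CH:5]1>>N#C/[C:8]([CH:4]=[CH2:6])=[CH:5]/[CH:9]=[CH2:10].O=[S:2]=O`. The step drawn here, read from left to right, is a cheletropic loss of sulfur dioxide from a 2,7-dihydrothiepine 1,1-dioxide to a hexa-1,3,5-triene whose middle double bond is cis along the chain. So C6-S2 and C10-S2 break, C4-C8 and C5-C9 drop to single bonds, and C6-C4, C8-C5 and C9-C10 rise to double bonds.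

What would you think from the structures alone? The forecaster reasoned that sulfur dioxide was a very stable molecule and a fine leaving fragment. It reasoned that both bonds to sulfur would break at once, so that no open-shell intermediate would be needed. The cyano group should extend the conjugation and should lower the barrier slightly. The forecaster argued that opening the ring would release an unfavourable arrangement of its double bonds next to the sulfur.

What about the energy of the whole step? The forecaster judged that breaking two carbon-sulfur bonds would be costly. It thought that the sulfur-oxygen bonds of free sulfur dioxide, the conjugated triene and the opened ring would largely repay that cost, and that the step would still end uphill.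

Now the first number. To count it, fix the convention: energies are given in electronic energy at ωB97M-V/def2-TZVP//B3LYP-D3(BJ)/def2-SVP in the gas phase, unless something else is named, and a barrier is counted from the reactant at its lowest located minimum. For this reactant the calculation gives a 36.9 kcal/mol barrier in electronic energy above the reactant at its lowest located minimum at ωB97M-V/def2-TZVP//B3LYP-D3(BJ)/def2-SVP in the gas phase. The blind forecast of 27.0 kcal/mol for the barrier in electronic energy above the reactant at its lowest located minimum at ωB97M-V/def2-TZVP//B3LYP-D3(BJ)/def2-SVP in the gas phase was 9.9 kcal/mol too low.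

Is that the barrier? It is one of several, all for the same saddle point. Stay with that saddle point and swap the kind of energy. Zero-point energy comes next, and you read a 34.0 kcal/mol barrier in electronic energy with zero-point energy above the reactant at its lowest located minimum at ωB97M-V/def2-TZVP//B3LYP-D3(BJ)/def2-SVP in the gas phase. The enthalpy of activation is the difference in enthalpy between the transition state and the reactant, the heat that must go in at constant pressure to reach the saddle point. For this step you read a 34.7 kcal/mol barrier in enthalpy above the reactant at its lowest located minimum at ωB97M-V/def2-TZVP//B3LYP-D3(BJ)/def2-SVP in the gas phase. The harmonic free energy gives a 32.6 kcal/mol barrier in free energy (harmonic, 1 atm) above the reactant at its lowest located minimum at ωB97M-V/def2-TZVP//B3LYP-D3(BJ)/def2-SVP in the gas phase. Treat the low modes after Grimme and you have a 33.0 kcal/mol barrier in free energy (low modes after Grimme, 1 atm) above the reactant at its lowest located minimum at ωB97M-V/def2-TZVP//B3LYP-D3(BJ)/def2-SVP in the gas phase. What does the standard state do? The harmonic treatment gives a 32.6 kcal/mol barrier in free energy (harmonic, 1 M) above the reactant at its lowest located minimum at ωB97M-V/def2-TZVP//B3LYP-D3(BJ)/def2-SVP in the gas phase. The treatment after Grimme gives a 33.0 kcal/mol barrier in free energy (low modes after Grimme, 1 M) above the reactant at its lowest located minimum at ωB97M-V/def2-TZVP//B3LYP-D3(BJ)/def2-SVP in the gas phase.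

And the level of theory? Hold the geometries and change only the energy calculation. On the geometries optimised at B3LYP-D3(BJ)/def2-SVP, the saddle point's and those of the minima on both sides, the barrier in electronic energy above the reactant at its lowest located minimum in the gas phase comes to 20.1 kcal/mol at B3LYP-D3(BJ)/def2-SVP, 20.9 kcal/mol at B3LYP/6-31G(d), 31.3 kcal/mol at ωB97X-D/6-311+G(d,p), 35.8 kcal/mol at ωB97X-D/def2-TZVP and 36.9 kcal/mol at ωB97M-V/def2-TZVP. Take the shifts one at a time. Going from B3LYP-D3(BJ)/def2-SVP to B3LYP/6-31G(d)//B3LYP-D3(BJ)/def2-SVP, in electronic energy in the gas phase, moves the barrier, counted from the reactant at its lowest located minimum, by 0.8 kcal/mol, which counts as about the same. Next, going from B3LYP-D3(BJ)/def2-SVP to ωB97X-D/6-311+G(d,p)//B3LYP-D3(BJ)/def2-SVP, in electronic energy in the gas phase, raises the barrier, counted from the reactant at its lowest located minimum, by 11.2 kcal/mol. Then, going from B3LYP-D3(BJ)/def2-SVP to ωB97X-D/def2-TZVP//B3LYP-D3(BJ)/def2-SVP, in electronic energy in the gas phase, raises the barrier, counted from the reactant at its lowest located minimum, by 15.7 kcal/mol.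

Where does the step lead? The path ends at a 21.5 kcal/mol reaction energy in electronic energy between the minima at the two ends of the path at ωB97M-V/def2-TZVP//B3LYP-D3(BJ)/def2-SVP in the gas phase. The same two minima give an 11.7 kcal/mol reaction energy in electronic energy between the minima at the two ends of the path at B3LYP-D3(BJ)/def2-SVP in the gas phase. The separate molecules give a 17.0 kcal/mol reaction energy in electronic energy between the separate, relaxed molecules of the two sides at ωB97M-V/def2-TZVP//B3LYP-D3(BJ)/def2-SVP in the gas phase. The blind forecast of 8.0 kcal/mol for the reaction energy in electronic energy between the separate, relaxed molecules of the two sides at ωB97M-V/def2-TZVP//B3LYP-D3(BJ)/def2-SVP in the gas phase was 9.0 kcal/mol too low.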